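What can be read off the drawings alone? The reactants are `O=[C:6]=[CH2:1]` and `C[CH2:7][C:9](=O)CN`. C1 is the methylene end of the cumulene, and C6 is its middle carbon, which bears the oxygen. In the second reactant C9 is a carbonyl carbon that holds an aminomethyl group on one side and C7 on the other. C7 is a methylene carbon that bears a methyl group. The product is `C[CH2:7][C:6](=O)[CH2:1][C:9](=O)CN`, one molecule. C1-C9 forms, C7-C6 forms, and C7-C9 breaks. At the saddle point C1, C6, C7 and C9 make up a ring of four atoms.

What would one guess with no number at hand? The forecaster reasoned that exchanging a single bond against a double bond in four centres has poor overlap. It expected the loss of an ordinary carbon-carbon single bond to be costly, so the barrier should be very high. The forecaster thought that C1 is nucleophilic and that C9 and C6 are electrophilic, so C1 should pair with C9. It expected this match of polarity to soften the cost somewhat. The forecaster pictured C1-C9 as close to a stretched single bond at the saddle point. It reasoned that C7 would have to bridge C9 and C6 with one hybrid orbital, so its contact to C6 should stay long.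

Bond orders (Wiberg, IAO basis) and IAO charges are ours, at B3LYP-D3(BJ)/def2-SVP on the geometries of the RGD1 data set. The saddle point and the energies are that set's own: electronic energies at B3LYP-D3/TZVP in the gas phase, each side as the set optimised it, each molecule on its own. The set assigned the saddle point to this reaction with a trained classifier, and it reports no path followed from it at a DFT level.

How long are the three bonds at the saddle point? The optimised structure has lengths of 1.63 Å for C1-C9 and 2.32 Å for C7-C6 and 1.89 Å for C7-C9 at the transition state. On the attack at the carbonyl carbon, the forecast of 1.62 Å for C1-C9 is 0.01 Å shorter than the calculated value and counts as a hit. For the migrating carbon's new contact: the forecast of 2.15 Å for C7-C6 is 0.17 Å shorter than the calculated value.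

Lengths of different bonds are hard to weigh against each other; what do the bond orders say? The bond order of C1-C9 at the transition state, 0.76, is larger than that of C7-C6, 0.22. As shares of the whole change, C1-C9 stands at 78% of its change in bond order at the transition state, and C7-C6 stands at 23% of its change in bond order. The blind forecast that C1-C9 would be further along than C7-C6 at the transition state holds: at the transition state, C7-C6 is less advanced than C1-C9. The breaking bond has its own share: C7-C9 stands at 43% of its change in bond order at the transition state. Where does that place the saddle point between the two sides? On average the three forming and breaking bonds stand at 48% of their change in bond order, and this is a central transition state.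

How high is the climb? The calculation finds a 62.4 kcal/mol barrier above the separate reactants. Regarding that height, the blind forecast of 75.0 kcal/mol for the barrier lies 12.6 kcal/mol over the calculated value. How do the two sides compare? The step comes with a -24.5 kcal/mol reaction energy. The way back then faces a reverse barrier of 86.8 kcal/mol above the product.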